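How high is the barrier when this diazo compound adds to this nitrile, and how much does that barrier depend on the kind of calculation behind it?

Start with what the drawing puts on the reacting atoms: `C[CH:2]=[N+:8]=[N-:1].FC(F)(F)[C:6]#[N:7]>>C[C@H:2]1[N:8]=[N:1][N:7]=[C:6]1C(F)(F)F`. The step drawn here, read from left to right, is a 1,3-dipolar cycloaddition of a diazo compound to a nitrile.

The left-hand molecule is diazoethane. Its carbon, C2, bears one methyl group and one hydrogen, and it is joined by a double bond to N8, the central nitrogen of the diazo unit. N8 carries the formal positive charge. N1, the terminal nitrogen, is bonded to N8 alone and carries the formal negative charge. The chain C2, N8, N1 has three atoms, and its two outer atoms, C2 and N1, are the ones that take up new bonds.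

The other molecule is trifluoroacetonitrile. Its carbon, C6, bears the trifluoromethyl group and is joined by a triple bond to N7, which has no other substituent. This molecule carries no formal charge.

Two bonds form. C2-C6 joins the diazo carbon to the nitrile carbon, and N1-N7 joins the terminal nitrogen of the diazo unit to the nitrile nitrogen. C2-N8 drops to a single bond. C6-N7 drops to a double bond. N8-N1 is drawn as a double bond on both sides of the arrow.

What is new in the product is a ring of five atoms, with three nitrogen atoms in a row: the diazo compound brings three atoms to it and the nitrile brings two. C2 is now a stereocentre that keeps its methyl group and its hydrogen, and C6 keeps the trifluoromethyl group.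

Both barriers are electronic energies in the gas phase, counted from the separated molecules, on geometries from B3LYP-D3(BJ)/def2-SVP. The barrier of this step: 4.7 kcal/mol at B3LYP-D3(BJ)/def2-SVP; 8.2 kcal/mol at ωB97M-V/def2-TZVP; the move, +3.5 kcal/mol. In its class, 47 steps computed alike, the same change comes to +3.5 kcal/mol in the median and to between +2.8 kcal/mol and +7.6 kcal/mol in eight of ten: this step lies inside that span. Add the class's median to a barrier at B3LYP-D3(BJ)/def2-SVP: in eight of ten or more of these steps the sum lay within 4.1 kcal/mol of the barrier at ωB97M-V/def2-TZVP; on a next step of the class allow for as much. For this step too the sum came within the allowance: 8.2 kcal/mol, 0.0 kcal/mol from its barrier at ωB97M-V/def2-TZVP; with nothing added the two barriers lie 3.5 kcal/mol apart; this step is itself among the 47 steps counted.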